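`C/[CH:2]=[CH:3]/[CH:4]=[CH:5]/C#N.N#C[C:9]#[CH:7]`

Two new bonds have to be made here, C2-C9 and C5-C7, and no bond is broken outright. The four-carbon chain C2 to C5 belongs to `C/[CH:2]=[CH:3]/[CH:4]=[CH:5]/C#N`, which carries a methyl group on C2 and a cyano group on C5. The other molecule is `N#C[C:9]#[CH:7]`, with a cyano group on C9 and a hydrogen on C7. As drawn, C2-C3 drops to a single bond and C4-C5 drops to a single bond, while C3-C4 rises to a double bond. The bond C9-C7 is triple in the alkyne and is drawn double in the ring. What comes out is `C[C@H:2]1[CH:3]=[CH:4][C@@H:5](C#N)[CH:7]=[C:9]1C#N`, a six-membered ring in which the methyl-bearing C2 is joined to the cyano-bearing C9, and the cyano-bearing C5 to C7.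

At the saddle point the reacting atoms form a ring of six atoms. That saddle point and the minima on both sides of it were optimised at B3LYP-D3(BJ)/def2-SVP; each further level is a single point on those structures.

What a synthetic chemist wants to know from such a result is plain enough. How high is the barrier at the level that gave the geometries? What do the other four levels make of it? And how many kilocalories lie between one answer and another?

A word on bookkeeping comes before any energy: what follows is electronic energy at B3LYP-D3(BJ)/def2-SVP in the gas phase wherever nothing else is named, with each barrier counted from the separated molecules. For the climb to the saddle point the optimisation level itself returns a barrier in electronic energy above the separated molecules at B3LYP-D3(BJ)/def2-SVP in the gas phase that comes to 14.1 kcal/mol. Taking away the dispersion term and changing the basis set, one finds a barrier in electronic energy above the separated molecules at B3LYP/6-31G(d)//B3LYP-D3(BJ)/def2-SVP in the gas phase that comes to 21.8 kcal/mol. The next single point yields a barrier in electronic energy above the separated molecules at M06-2X/6-31G(d)//B3LYP-D3(BJ)/def2-SVP in the gas phase that comes to 17.3 kcal/mol. With a triple-zeta basis set the computed result is a barrier in electronic energy above the separated molecules at PBE0-D3(BJ)/def2-TZVP//B3LYP-D3(BJ)/def2-SVP in the gas phase that comes to 14.0 kcal/mol. The fifth level supplies a barrier in electronic energy above the separated molecules at ωB97M-V/def2-TZVP//B3LYP-D3(BJ)/def2-SVP in the gas phase that comes to 20.3 kcal/mol.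

Now the energy of the whole reaction, in the same order. The geometry's own level has a reaction energy of -56.6 kcal/mol in electronic energy between the separate, relaxed molecules of the two sides at B3LYP-D3(BJ)/def2-SVP in the gas phase. Then come a reaction energy of -48.7 kcal/mol in electronic energy between the separate, relaxed molecules of the two sides at B3LYP/6-31G(d)//B3LYP-D3(BJ)/def2-SVP in the gas phase and a reaction energy of -61.4 kcal/mol in electronic energy between the separate, relaxed molecules of the two sides at M06-2X/6-31G(d)//B3LYP-D3(BJ)/def2-SVP in the gas phase. The two remaining single points give a reaction energy of -61.9 kcal/mol in electronic energy between the separate, relaxed molecules of the two sides at PBE0-D3(BJ)/def2-TZVP//B3LYP-D3(BJ)/def2-SVP in the gas phase and a reaction energy of -59.8 kcal/mol in electronic energy between the separate, relaxed molecules of the two sides at ωB97M-V/def2-TZVP//B3LYP-D3(BJ)/def2-SVP in the gas phase.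

That leaves the distance of each barrier from the starting value. In electronic energy in the gas phase, the change from B3LYP-D3(BJ)/def2-SVP to B3LYP/6-31G(d)//B3LYP-D3(BJ)/def2-SVP raises the barrier, counted from the separated molecules, by 7.8 kcal/mol. In electronic energy in the gas phase, the change from B3LYP-D3(BJ)/def2-SVP to M06-2X/6-31G(d)//B3LYP-D3(BJ)/def2-SVP raises the barrier, counted from the separated molecules, by 3.2 kcal/mol. In electronic energy in the gas phase, the change from B3LYP-D3(BJ)/def2-SVP to PBE0-D3(BJ)/def2-TZVP//B3LYP-D3(BJ)/def2-SVP moves the barrier, counted from the separated molecules, by 0.1 kcal/mol, which counts as about the same. In electronic energy in the gas phase, the change from B3LYP-D3(BJ)/def2-SVP to ωB97M-V/def2-TZVP//B3LYP-D3(BJ)/def2-SVP raises the barrier, counted from the separated molecules, by 6.2 kcal/mol.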